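The forecaster thought of the driving force before anything else on seeing the structures. The step as drawn is `C[B:5](C)[CH2:3][C:6](c1c(F)c(F)c(F)c(F)c1F)=[O:2]>>C[B:5](C)[O:2][C:6](c1c(F)c(F)c(F)c(F)c1F)=[CH2:3]`. On the left the dimethylboryl group stands on C3, the methylene carbon next to the carbonyl carbon C6. On the right boron stands on O2, and a terminal methylene end is doubly bonded to C6. C3, C6 and O2 form the chain along which boron moves, and the pentafluorophenyl group stays on C6 on both sides of the arrow. Reading the drawing bond by bond, B5-O2 forms and B5-C3 breaks. C3-C6 rises to a double bond, and C6-O2 drops to a single bond. The step drawn here, read from left to right, is a 1,3-shift of boron from carbon to oxygen in an alpha-boryl ketone.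

The forecaster reasoned that the new boron-oxygen bond would be far stronger than the boron-carbon bond. It argued that an oxygen lone pair would also donate into the empty p orbital on boron in the product. The pentafluorophenyl group was thought to stabilize partial negative charge on C3 and O2. The forecaster mistakenly reasoned that the same group would make the carbonyl more electrophilic toward boron, when in fact boron is the electrophile and the carbonyl oxygen is the donor. The forecaster assumed that the two small methyl groups would keep boron Lewis acidic. The forecaster judged that O2 would already lie within reach of B5 and that little reorganization would be needed. The forecaster concluded that a step this exothermic should have a transition state that resembles the reactant. That early transition state should have a stretched boron-carbon bond and a boron-oxygen bond only beginning to form. The forecaster guessed a value for the barrier and for each of the two distances.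

The geometry of the saddle point is the natural place to begin the comparison, and the energies and bond orders can wait. The calculation locates this saddle point with a single imaginary frequency of 390i cm-1. In the motion of that mode, B5-C3 makes up 82% of the stretching of the two forming and breaking bonds in the imaginary mode, and B5-O2 makes up 18% of the stretching of the two forming and breaking bonds in the imaginary mode. Turning to the carbon side of the boron, the optimised reactant has a B5-C3 distance of 1.60 Å at the reactant end of the path. The saddle point has a B5-C3 distance of 1.88 Å at the transition state. The forecast of 1.85 Å for B5-C3 is 0.03 Å shorter than the calculated value and counts as a hit. On the oxygen side, the optimised product has a B5-O2 distance of 1.38 Å at the product end of the path, and the saddle point has a B5-O2 distance of 1.57 Å at the transition state. The forecast of 1.95 Å for B5-O2 is 0.38 Å longer than the calculated value.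

The energies are the second matter to examine. For these, what follows is enthalpy at PBE0-D3(BJ)/def2-SVP on geometries from B3LYP-D3(BJ)/def2-SVP in the gas phase wherever nothing else is named, with each barrier counted from the minimum at the reactant end of the path. The step as a whole comes out with a reaction energy of -16.5 kcal/mol in enthalpy between the minima at the two ends of the path at PBE0-D3(BJ)/def2-SVP//B3LYP-D3(BJ)/def2-SVP in the gas phase. For the climb to the saddle point, on the geometries optimised at B3LYP-D3(BJ)/def2-SVP, the saddle point's and those of the minima on both sides, the barrier in enthalpy above the minimum at the reactant end of the path in the gas phase comes to 10.3 kcal/mol at B3LYP-D3(BJ)/def2-SVP, 11.5 kcal/mol at M06-2X/6-311+G(d,p), 9.9 kcal/mol at ωB97M-V/def2-TZVP, 12.3 kcal/mol at ωB97X-D/def2-TZVP and 7.8 kcal/mol at PBE0-D3(BJ)/def2-SVP. The blind forecast of 12.0 kcal/mol for the barrier in enthalpy above the minimum at the reactant end of the path at PBE0-D3(BJ)/def2-SVP//B3LYP-D3(BJ)/def2-SVP in the gas phase lies 4.2 kcal/mol over the calculated value. Going from the gas phase to the SMD (solvation model based on density) continuum model of acetonitrile at B3LYP-D3(BJ)/def2-SVP, in electronic energy, moves the barrier, counted from the reactant at its lowest located minimum, by 0.9 kcal/mol, which counts as about the same. Going from the gas phase to the SMD (solvation model based on density) continuum model of toluene at B3LYP-D3(BJ)/def2-SVP, in electronic energy, moves the barrier, counted from the reactant at its lowest located minimum, by 0.8 kcal/mol, which counts as about the same.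

The remaining question concerns the look of the saddle point, and it needs a measure of how far each bond has travelled. Here the charges are IAO charges and the bond orders are of Wiberg's kind, in the IAO basis, at B3LYP-D3(BJ)/def2-SVP. The two bonds at boron carry a bond order of 0.71 for B5-O2 at the transition state and a bond order of 0.55 for B5-C3. Within the chain, the calculation assigns a bond order of 1.31 for C3-C6 and a bond order of 1.34 for C6-O2. Measured against the ends of the path, B5-O2 has covered 61% of the way to its product bond order. For the bond to carbon, B5-C3 has covered 43% of the way to its product bond order. B5-O2 is further along than B5-C3 at the transition state. Along the path the bonds change in one stage. On average the two forming and breaking bonds stand at 52% of their change in bond order at the transition state. The blind forecast that the transition state would be early does not hold: the transition state is central.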